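Which bonds have to be made and broken in `C[C:9]1(C)[CH:4]=[CH:7][CH:1]=[C:5](c2ccc(C#N)cc2)[S:3]1>>C[C:9](C)=[CH:4]/[CH:7]=[CH:1]\[C:5](c1ccc(C#N)cc1)=[S:3]`? S3-C9 has to break, and the pairs of atoms that gain a double bond are already joined in the ring. As drawn, from left to right, this step is a six-electron ring opening of a 2H-thiopyran, in which the bond from sulfur to the saturated ring carbon breaks, to an open-chain thiocarbonyl compound with a cis middle double bond.

What does the reactant hold at the reacting atoms? Its six-membered ring consists of S3 and the five carbons C9, C4, C7, C1 and C5. S3 is bonded to C9 on one side and to C5 on the other. C9 is the saturated ring carbon and bears two methyl groups. C4-C7 and C1-C5 are drawn as double bonds, with the single bond C7-C1 between them. C4, C7 and C1 each bear one hydrogen. C5 bears a benzene ring, and the cyano group stands para to the point of attachment on that benzene ring.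

Which bonds change their drawn order when S3-C9 breaks? C9-C4 rises to a double bond, C7-C1 rises to a double bond, and S3-C5 rises to a double bond. C4-C7 drops to a single bond, and C1-C5 drops to a single bond.

What is new in the product? The six-membered ring is gone, and an open chain stands in its place. S3 is now bonded to C5 alone, as the sulfur of a thiocarbonyl group. C9 now forms one end of the chain, a double-bonded carbon bearing the two methyl groups.

On geometries from B3LYP-D3(BJ)/def2-SVP throughout: electronic energies in the gas phase, with barriers from the reactant at its lowest located minimum. This step's barrier reads 23.6 kcal/mol at B3LYP-D3(BJ)/def2-SVP and 31.3 kcal/mol at ωB97M-V/def2-TZVP, a move by +7.7 kcal/mol. For that change the class's median is +8.0 kcal/mol over 290 steps computed alike; eight of ten lie between +7.2 kcal/mol and +8.5 kcal/mol; this step lies inside that span. The rule to carry over to a next step of this class computed alike: barrier at B3LYP-D3(BJ)/def2-SVP plus the class's median gives the barrier at ωB97M-V/def2-TZVP, within 0.8 kcal/mol for eight of ten or more of the steps counted. 7.7 kcal/mol is this step's miss with nothing added, 0.3 kcal/mol its miss with the median added (23.6 kcal/mol gives 31.6 kcal/mol, against 31.3 kcal/mol at ωB97M-V/def2-TZVP); the second is within the allowance. This step belongs to the 290 steps counted.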